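Have a look at the step on the board: `CC[C:8](C)=[N+:9]=[N-:1].CCCC[C:5]#[CH:2]>>CCCC[C:5]1=[CH:2][N:1]=[N:9][C@@:8]1(C)CC`. Which bonds have to be made? Two: C8-C5 and N1-C2. And which have to be broken? Nothing comes apart as drawn, yet C8-N9 drops to a single bond, and the triple bond C5-C2 drops to a double bond. You can read the rest off the structures. C8 carries a methyl and an ethyl group, C5 carries the butyl chain, and C2 carries its hydrogen. Close both new bonds and you have a five-membered ring of C8, N9, N1, C2 and C5. The step drawn here, read from left to right, is a 1,3-dipolar cycloaddition of a diazo compound to an alkyne.

At the saddle point the reacting atoms form a ring of five. That saddle point and the minima on both sides were optimised at B3LYP-D3(BJ)/def2-SVP, and every other level you will meet today is a single point on those geometries. So what does the barrier come to at each level? And how large is each difference?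

Before any energy, one convention for you: unless the sentence names something else, read every energy as electronic energy at B3LYP-D3(BJ)/def2-SVP in the gas phase and every barrier as measured from the separated molecules. For the barrier, the calculation starts with a barrier of 11.3 kcal/mol at B3LYP-D3(BJ)/def2-SVP in the gas phase, in electronic energy, above the separated molecules. Now change the basis set alone, and you have a barrier of 9.9 kcal/mol at B3LYP-D3(BJ)/6-31G(d)//B3LYP-D3(BJ)/def2-SVP in the gas phase, in electronic energy, above the separated molecules. Keep that basis set and change the functional, and the calculation arrives at a barrier of 13.2 kcal/mol at M06-2X/6-31G(d)//B3LYP-D3(BJ)/def2-SVP in the gas phase, in electronic energy, above the separated molecules.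

Now look at the far end of the path. What energy separates the two sides of the step? Take the levels in the same order. The optimised structures give you a -57.0 kcal/mol reaction energy at B3LYP-D3(BJ)/def2-SVP in the gas phase, in electronic energy, between the separate, relaxed molecules of the two sides. The change of basis set brings a -60.5 kcal/mol reaction energy at B3LYP-D3(BJ)/6-31G(d)//B3LYP-D3(BJ)/def2-SVP in the gas phase, in electronic energy, between the separate, relaxed molecules of the two sides. The change of functional brings a -62.7 kcal/mol reaction energy at M06-2X/6-31G(d)//B3LYP-D3(BJ)/def2-SVP in the gas phase, in electronic energy, between the separate, relaxed molecules of the two sides.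

Back to the saddle point, then, and to the differences you were asked about. Set each single point against the level of the geometries, in that same order. From B3LYP-D3(BJ)/def2-SVP to B3LYP-D3(BJ)/6-31G(d)//B3LYP-D3(BJ)/def2-SVP the barrier, counted from the separated molecules, falls by 1.4 kcal/mol; both barriers are in electronic energy in the gas phase. And for the remaining level, from B3LYP-D3(BJ)/def2-SVP to M06-2X/6-31G(d)//B3LYP-D3(BJ)/def2-SVP the barrier, counted from the separated molecules, rises by 1.9 kcal/mol; both barriers are in electronic energy in the gas phase.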